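Which bonds have to be made, which bonds lose order, and how high is the barrier in `C[CH:4]=[N+:5]=[N-:3].CCN(C)[C:2]#[N:1]>>CCN(C)[C:2]1=[N:1][N:3]=[N:5][C@H:4]1C`? The step drawn here, read from left to right, is a 1,3-dipolar cycloaddition of a diazo compound to a nitrile.

Two bonds have to be made: C4-C2 and N3-N1. Nothing has to be broken outright, as every pair of atoms bonded on the left stays bonded on the right. C4-N5 drops to a single bond. C2-N1 is a triple bond on the left and a double bond on the right. N5-N3 is drawn as a double bond on both sides of the arrow.

One molecule, `C[CH:4]=[N+:5]=[N-:3]`, is diazoethane. Its reacting chain runs C4, N5, N3. C4 carries one hydrogen and one methyl group, N5 bears the formal positive charge, and the terminal atom N3 bears the formal negative charge. The other molecule, `CCN(C)[C:2]#[N:1]`, is a cyanamide. Its carbon C2 is joined to the terminal nitrogen N1 and to an amino nitrogen that carries one ethyl and one methyl group. That amino nitrogen stands outside the reacting atoms. The two ends of the chain pair with the two atoms of the cyano group: C4 with C2, and N3 with N1.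

At the saddle point the reacting atoms C4, N5, N3, N1 and C2 form a ring of five atoms.

The product, `CCN(C)[C:2]1=[N:1][N:3]=[N:5][C@H:4]1C`, is uncharged, and what is new in it is a five-membered ring closed by the bonds C4-C2 and N3-N1. C2 now bears the amino group and its double bond to N1, while C4 is now a stereocentre bearing its hydrogen and its methyl group.

In this class two molecules meet at the saddle point; level, geometries and harmonic frequencies: B3LYP-D3(BJ)/def2-SVP; ideal gases, 298.15 K, 1 atm each; barriers count from the separated molecules. A Gibbs free energy of activation adds to the electronic barrier the changes in zero-point energy, thermal enthalpy and, times minus the temperature, entropy. A correction of +14.7 kcal/mol leads from 16.4 kcal/mol in electronic energy to 31.1 kcal/mol in free energy. The entropy term alone comes to +14.1 kcal/mol: at the saddle point two molecules move as one unit, and free motion has turned into vibration. Four in five of 47 counted reactions of the class show a correction from +12.7 kcal/mol to +14.6 kcal/mol, median +13.9 kcal/mol; here it lies over that range. What to try on a further reaction of the class: add 13.9 kcal/mol, allow a margin of 1.2 kcal/mol; at least four cases in five stayed inside that. Here: 16.4 kcal/mol plus 13.9 kcal/mol makes 30.3 kcal/mol, against 31.1 kcal/mol computed: 0.8 kcal/mol apart, inside the margin; the margin is the longer of that range's two sides from the median, so a reaction beyond the end nearer the median can still lie inside it.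

How often such an estimate holds was counted on some computed cases of the class; for further cases it may hold less often.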